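`Fc1cc(F)cc(C[S:5][O:9][CH2:7][C:3]#[CH:6])c1`

The sulfur S5 of the reactant carries two groups. One is a benzylic methylene, whose benzene ring bears two fluorine atoms, each meta to that methylene. The other is O9, which links S5 to a propargyl chain: the methylene C7, then the alkyne carbons C3 and C6, with a terminal hydrogen on C6. The reaction as drawn is `Fc1cc(F)cc(C[S:5][O:9][CH2:7][C:3]#[CH:6])c1>>Fc1cc(F)cc(C[S@:5]([CH:6]=[C:3]=[CH2:7])=[O:9])c1`.

The step drawn here, read from left to right, is a [2,3]-sigmatropic rearrangement of a propargylic sulfenate to an allenyl sulfoxide.

Which atoms take part? There are five, strung along one chain: S5, O9, C7, C3 and C6. The benzylic methylene and the fluorinated ring keep all their bonds. C7 holds two hydrogens, C6 holds one and C3 holds none, and these hydrogens stay on their carbons throughout.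

Which connections are exchanged? C7-O9 breaks, and C6-S5 forms. The sulfur thus becomes bonded to the far end of the chain, the alkyne carbon that bears the hydrogen, while the oxygen parts from its methylene.

Which bonds change their order, and what is new in the product? C3-C7 rises to a double bond and C6-C3 drops from a triple to a double bond. C3 now stands at the centre of an allene, with a terminal methylene at C7 and with C6 bearing one hydrogen and the sulfur. O9-S5 rises to a double bond, which leaves O9 bonded to sulfur alone. S5 is now a sulfoxide sulfur bearing O9, C6 and the benzylic methylene, and it is drawn as a stereocentre.

What shape do the reacting atoms take on the way? At the saddle point, S5, O9, C7, C3 and C6 form a ring of five atoms.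

B3LYP-D3(BJ)/def2-SVP, gas phase, for energies, geometries and harmonic frequencies alike; in this class one molecule passes through the saddle point, and both barriers count from the reactant at its lowest located minimum.

Zero-point energy is what a molecule's vibrations keep at absolute zero; a barrier takes in its change from starting point to saddle point.

The barrier goes from 22.0 kcal/mol in electronic energy to 20.4 kcal/mol with zero-point energy: by -1.6 kcal/mol.

66 reactions of the class are counted: their median correction is -1.5 kcal/mol, and four of five run from -1.8 kcal/mol to -1.3 kcal/mol.

Among these reactions a correction of -1.5 kcal/mol brought the electronic barrier to the one with zero-point energy, within a margin of 0.3 kcal/mol, in at least four cases in five.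

22.0 kcal/mol less 1.5 kcal/mol leaves 20.5 kcal/mol; computed: 20.4 kcal/mol; the gap, 0.1 kcal/mol, lies inside the margin.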